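A forecaster working from the structures alone could see the ring, its substituents and the bonds that change, along with the level and the medium; no number of the calculation was in view. The reaction as drawn is `CC(C)(C)[c:6]1[n:2][n:8](C)[c:3](=O)[o:4]1>>CC(C)(C)[C:6]#[N+:2][N-:8]C.O=[C:3]=[O:4]`. The step drawn here, read from left to right, is a loss of carbon dioxide from a 1,3,4-oxadiazol-2(3H)-one to a nitrile imine.

The ring is made of C6, N2, N8, C3 and O4. A tert-butyl group stands on C6, a methyl group stands on N8, and C3 carries a carbonyl oxygen outside the ring. C6-O4 breaks and N8-C3 breaks, so two ring bonds go and two molecules leave: carbon dioxide, which holds C3 and O4, and the open chain of the nitrile imine, which holds C6, N2 and N8. C6-N2 is drawn as a triple bond in that product. No bond forms between the two fragments.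

The forecaster reasoned that the step should run uphill in electronic energy, since no new bond joins the fragments. The forecaster argued that the ring would give up the conjugation of N8 into the carbonyl and that the gain would be limited to carbon dioxide and a high-energy dipole. From that uphill course the forecaster expected a late transition state, with both breaking bonds stretched well beyond their reactant lengths. The forecaster judged C6-O4 to be an ordinary ether-type bond from an imine-like carbon and the weaker of the two. Its loosening should also let C6-N2 contract toward the nitrile. The forecaster thought N8-C3 a lactam-type bond with partial double-bond character, since the nitrogen lone pair would delocalise into the carbonyl. It reasoned that this bond should stay shorter than C6-O4 at the saddle point. The forecaster concluded with one value for the barrier and one value for each breaking bond.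

The calculation locates a saddle point with a single imaginary frequency of 160i cm-1. The computed path has C6-O4 measuring 1.36 Å at the reactant end of the path and then C6-O4 measuring 2.56 Å at the transition state. The forecast of 2.10 Å for C6-O4 is 0.46 Å shorter than the calculated value. The nitrogen side of the ring has N8-C3 measuring 1.37 Å at the reactant end of the path and then N8-C3 measuring 1.67 Å at the transition state. The forecast of 1.85 Å for N8-C3 is 0.18 Å longer than the calculated value. In the motion over the saddle point, C6-O4 makes up 78% of the stretching of the two breaking bonds in the imaginary mode, and N8-C3 makes up 22% of the stretching of the two breaking bonds in the imaginary mode.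

Charges are IAO charges and bond orders are Wiberg bond orders in the IAO basis, at B3LYP-D3(BJ)/def2-SVP. The bond order of N8-C3 at the transition state, 0.61, is larger than that of C6-O4, 0.08. Elsewhere in the ring the saddle point has a C6-N2 bond order of 2.30 at the transition state, a C3-O4 bond order of 1.59 and an N2-N8 bond order of 1.25. The ring oxygen has a charge of -0.31 e on O4 at the reactant end of the path and then a charge of -0.54 e on O4 at the transition state. The methylated nitrogen has a charge of -0.07 e on N8 at the reactant end of the path and then a charge of -0.15 e on N8 at the transition state. At the transition state, C6-O4 is further along than N8-C3. C6-O4 has made 92% of its change in bond order at the transition state, and N8-C3 has made 49% of its change in bond order. On average the two breaking bonds stand at 70% of their change in bond order. The blind forecast that the transition state would be late holds: the saddle point is late.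

For the energy of the step, the level is ωB97M-V/def2-TZVP//B3LYP-D3(BJ)/def2-SVP in the gas phase and the energies are given in electronic energy, unless something else is named; a barrier is counted from the reactant at its lowest located minimum. On the product side stands a reaction energy in electronic energy between the separate, relaxed molecules of the two sides at ωB97M-V/def2-TZVP//B3LYP-D3(BJ)/def2-SVP in the gas phase that comes to 54.3 kcal/mol. For the climb to the saddle point, on the geometries optimised at B3LYP-D3(BJ)/def2-SVP, the saddle point's and those of the minima on both sides, the barrier in electronic energy above the reactant at its lowest located minimum in the gas phase comes to 53.4 kcal/mol at B3LYP-D3(BJ)/def2-SVP, 53.9 kcal/mol at B3LYP/6-31G(d), 50.1 kcal/mol at B3LYP-D3(BJ)/def2-TZVP, 56.3 kcal/mol at M06-2X/6-311+G(d,p) and 58.6 kcal/mol at ωB97M-V/def2-TZVP. The blind forecast of 42.0 kcal/mol for the barrier in electronic energy above the reactant at its lowest located minimum at ωB97M-V/def2-TZVP//B3LYP-D3(BJ)/def2-SVP in the gas phase lies 16.6 kcal/mol under the calculated value.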